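`COC(=O)C1(C(=O)OC)CC[C:5](=[O+:6][O-:7])CC1`

The bonds to be made and changed run between the labelled atoms C5, O6 and O7 in `COC(=O)C1(C(=O)OC)CC[C:5](=[O+:6][O-:7])CC1>>COC(=O)C1(C(=O)OC)CC[C:5]2(CC1)[O:6][O:7]2`. As drawn, from left to right, this step is a closure of a carbonyl oxide to a dioxirane. The reactant is built on a cyclohexane ring with one quaternary carbon that bears two methyl ester groups; each ester is bonded to the ring through its carbonyl carbon, and each carries its methyl group on the single-bonded oxygen. The other five ring positions are four methylene groups and C5, which stands three bonds from the quaternary carbon along either arc of the ring. C5 carries no hydrogen: its neighbours are two ring methylene carbons and O6, joined to it by a double bond. O6 bears a formal positive charge and is bonded in turn to the terminal oxygen O7, which bears a formal negative charge, so the molecule as a whole is neutral and C5, O6 and O7 make up an open three-atom chain. C5-O7 forms between the two ends of that chain, and C5-O6 drops to a single bond. New in the product is a three-membered dioxirane ring, which shares one carbon with the cyclohexane ring as a spiro centre. C5 now bears two oxygens beside its two methylene neighbours, and O6 and O7 carry no formal charge. The class here is one where one molecule passes through the saddle point; the barriers stand above the reactant at its lowest located minimum, and B3LYP-D3(BJ)/def2-SVP, gas phase, supplied energies, geometries and harmonic frequencies. At absolute zero the vibrations still hold energy, the zero-point energy; its change up to the saddle point corrects the electronic barrier. With zero-point energy the barrier of this step reads 23.4 kcal/mol, in electronic energy 24.3 kcal/mol: they differ by the correction, -0.9 kcal/mol. The corrections of 32 counted steps of the class have a median of -0.9 kcal/mol; four fifths lie from -1.4 kcal/mol to -0.7 kcal/mol; the step told here lies inside that range. For a further step of the class: its electronic barrier less 0.9 kcal/mol, margin 0.5 kcal/mol: enough in at least four of five counted steps. Here: 24.3 kcal/mol less 0.9 kcal/mol leaves 23.4 kcal/mol, against 23.4 kcal/mol computed: 0.0 kcal/mol apart, inside the margin.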